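The diene `[CH2:5]=[CH:8]/[CH:4]=[CH:6]/F` carries a fluorine atom on its terminal carbon C6, while its other terminus, C5, is an unsubstituted methylene end. In the alkene `[CH2:3]=[C:1](CO)C(=O)OC` the carbon C1 bears both a methyl ester group and a hydroxymethyl group, and C3 is a plain methylene end. Two bonds form, C5-C1 and C6-C3, and a six-membered carbocycle results, `COC(=O)[C@:1]1(CO)[CH2:5][CH:8]=[CH:4][C@H:6](F)[CH2:3]1`. Within it C8-C4 rises to a double bond, whereas C5-C8, C4-C6 and C1-C3 each drop to a single bond. In the product C1 is a quaternary carbon.

The forecaster reasoned that the ester group should make the alkene the electrophilic partner, with C3 as its reactive end. It thought that fluorine would help the diene only weakly through its lone pairs. The forecaster argued that the two groups on C1 should hamper the approach there, so the barrier was expected to lie somewhat over that of an unsubstituted parent case. For the reaction energy the forecaster reasoned that trading two pi bonds for two sigma bonds should release much energy, and it thought that the quaternary centre and the fluorine would trim that release slightly.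

A convention is needed before any energy is quoted: what follows is electronic energy at ωB97M-V/def2-TZVP on geometries from B3LYP-D3(BJ)/def2-SVP in the gas phase wherever nothing else is named, with each barrier counted from the separated molecules. The saddle point, endo with the diene s-cis and with six reacting atoms in a ring, is reached over a barrier in electronic energy above the separated molecules at ωB97M-V/def2-TZVP//B3LYP-D3(BJ)/def2-SVP in the gas phase that comes to 18.3 kcal/mol. The blind forecast of 23.0 kcal/mol for the barrier in electronic energy above the separated molecules at ωB97M-V/def2-TZVP//B3LYP-D3(BJ)/def2-SVP in the gas phase lies 4.7 kcal/mol over the calculated value. For the whole step the calculation finds a reaction energy in electronic energy between the separate, relaxed molecules of the two sides at ωB97M-V/def2-TZVP//B3LYP-D3(BJ)/def2-SVP in the gas phase that comes to -48.2 kcal/mol. As to this second quantity, the blind forecast of -40.0 kcal/mol for the reaction energy in electronic energy between the separate, relaxed molecules of the two sides at ωB97M-V/def2-TZVP//B3LYP-D3(BJ)/def2-SVP in the gas phase lies 8.2 kcal/mol over the calculated value.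

The same saddle point can be quoted in other kinds of energy. Zero-point energy is the vibrational energy that a molecule keeps even in its lowest vibrational state. With it included, going from electronic energy to electronic energy with zero-point energy at B3LYP-D3(BJ)/def2-SVP in the gas phase raises the barrier, counted from the separated molecules, by 1.6 kcal/mol. One kind further, going from electronic energy to enthalpy at B3LYP-D3(BJ)/def2-SVP in the gas phase moves the barrier, counted from the separated molecules, by 0.7 kcal/mol, which counts as about the same. The thermal and entropic terms then lead to a barrier in free energy (harmonic, 1 atm) above the separated molecules at ωB97M-V/def2-TZVP//B3LYP-D3(BJ)/def2-SVP in the gas phase that comes to 33.6 kcal/mol. With the low modes treated differently, the result is a barrier in free energy (low modes after Grimme, 1 atm) above the separated molecules at ωB97M-V/def2-TZVP//B3LYP-D3(BJ)/def2-SVP in the gas phase that comes to 34.0 kcal/mol. A change of the standard state alone yields a barrier in free energy (harmonic, 1 M) above the separated molecules at ωB97M-V/def2-TZVP//B3LYP-D3(BJ)/def2-SVP in the gas phase that comes to 31.7 kcal/mol.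

The remaining choice is the starting point of the count. The two molecules form a complex ahead of the saddle point, and from there the climb is a barrier in electronic energy above the complex of the two partners at ωB97M-V/def2-TZVP//B3LYP-D3(BJ)/def2-SVP in the gas phase that comes to 20.6 kcal/mol.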